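At the reactant end of the path, before any bond has started to change, there is one molecule, `COC(=O)C1=C[C@H]2C(=O)O[C@@H]1C[C@@H]2c1ccco1`, a bridged lactone that carries an ester group and a furan ring. With the reacting atoms labelled, the whole step is drawn as `COC(=O)[C:1]1=[CH:7][C@@H:4]2[C@@H](c3ccco3)C[C@H:8]1[O:9][C:2]2=O>>COC(=O)[C:1]1=[CH:8]C[C@H](c2ccco2)[CH:4]=[CH:7]1.O=[C:2]=[O:9]`. The step drawn here, read from left to right, is a retro-Diels-Alder loss of carbon dioxide from the bicyclic adduct of a 2-pyrone and an alkene.

Take the skeleton apart by starting at the two bridgeheads, C4 and C8. Each carries one hydrogen, and three two-atom bridges run between them. One bridge is the alkene unit, with C7 bonded to C4 and C1 bonded to C8. The second is the lactone link: C4 is bonded to the carbonyl carbon C2, C2 is bonded to the ring oxygen O9, and O9 is bonded to C8. The third bridge is made of two unlabelled carbons: a methine carbon bonded to C4 and a methylene carbon bonded to C8.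

Now the groups. The ester group is bonded to C1, the alkene carbon next to C8, and C7 carries one hydrogen. The furan ring is attached to the unlabelled methine carbon, through the furan carbon next to the furan oxygen. That places it one atom away from C4. C2 carries the carbonyl oxygen.

Two bonds break. C4-C2 breaks, and C8-O9 breaks. Nothing new is joined: every pair of atoms bonded in the products is already bonded in the reactant. C2 and O9 leave with the carbonyl oxygen as carbon dioxide, `O=[C:2]=[O:9]`, and O9-C2 rises to a double bond.

The six-membered carbon ring stays behind: C1, C7, C4, the methine carbon, the methylene carbon and C8. Its bonds are redrawn. C4-C7 rises to a double bond, C1-C8 rises to a double bond, and C7-C1 drops to a single bond. The product is the cyclohexadiene `COC(=O)[C:1]1=[CH:8]C[C@H](c2ccco2)[CH:4]=[CH:7]1`. The ester group stays on C1, now an inner carbon of the diene, and the furan ring stays on the saturated carbon next to C4, with the methylene carbon linking that carbon to C8.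

Counted from the minimum at the reactant end of the path, the energies are electronic, at B3LYP-D3(BJ)/def2-SVP in the gas phase; how far a bond has come is measured by the share made of its change in Wiberg bond order from end to end of the path. The step has a barrier of 31.9 kcal/mol and a reaction energy of -9.2 kcal/mol. The saddle point in numbers: C4-C2 1.84 Å (bond order 0.54) and C8-O9 2.13 Å (bond order 0.29). 55%: so far, on the mean, the two breaking bonds have come at the saddle point; over 246 steps of the class, computed alike, the median is 54%, and the middle eight tenths run from 53% to 55%: this step lies at the upper edge of that span, within a point of its end. Cut in two at their median reaction energy, -9.5 kcal/mol, these steps stand so: the more downhill half has its saddle points at a median of 54%, the other half at 54%: within a point of each other: in this class the two halves do not part; this step is of the less downhill half. Three classes, computed alike and ordered by their median reaction energies, each with that median and, behind it, the median of how far the bonds have come at its saddle points: 127 steps of the kind a 1,2-shift of hydrogen in a singlet carbene: -55.2 kcal/mol, 48%; this step's own class, 246 steps: -9.5 kcal/mol, 54%; 495 steps of the kind a cheletropic loss of sulfur dioxide from a 3-sulfolene to a diene: +1.0 kcal/mol, 54%. Over the steps of this step's class the bond in C4-C2's place is the further along at the saddle point in 0 of every 100, the one in C8-O9's place in 100; in 0 the two are level or no call can be made; in this step C8-O9 is the further along. A next step of this step's class has one point to allow for around the class's median: eight of ten or more of its steps keep within that. At the more reliable ωB97M-V/def2-TZVP the median reaction energy for the cheletropic loss of sulfur dioxide from a 3-sulfolene to a diene would be about +14 kcal/mol in place of +1.0 kcal/mol.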